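`CC(C)O[C:5]1=[CH:8][CH2:1][N:4]=[N:9][C@@H:2]1C>>CC(C)O/[C:5]([CH:8]=[CH2:1])=[CH:2]/C.[N:4]#[N:9]`

`CC(C)[C:5]1=[CH:8][CH2:1][N:4]=[N:9][C@H:2]1C>>CC(C)/[C:5]([CH:8]=[CH2:1])=[CH:2]/C.[N:4]#[N:9]`

Read from left to right, both reactions drawn here are of one class: each is a retro-Diels-Alder loss of dinitrogen from a 3,6-dihydropyridazine to a diene.

The ring is the same in both reactions: six atoms, running C5, C8, C1, N4, N9, C2 and back to C5, with one double bond between N4 and N9 and another between C5 and C8. C1 is a ring methylene, and C2 carries one hydrogen and a methyl group. In the isopropoxy member and the isopropyl member alike, two bonds break, C1-N4 and C2-N9, and no new link opens up between atoms that were apart. The two nitrogens leave as dinitrogen, and N9-N4 rises to a triple bond. In the carbon chain left behind, C1-C8 rises to a double bond. C5-C2 also rises to a double bond, and C8-C5 drops to a single bond. The one thing changed is the group on C5: the isopropoxy member has an isopropoxy group there, attached through its oxygen, and the isopropyl member has an isopropyl group, attached through carbon. C5 is in neither breaking bond, but it stands right next to C2, which loses its bond to N9. That group stays on C5 in the open-chain diene, the second product, which keeps the methyl group on C2.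

The zero of both barriers is the reactant at its lowest located minimum; at 1.0 kcal/mol or less a gap counts as too close to call; both levels are asked on one set of geometries, optimised at B3LYP-D3(BJ)/def2-SVP; the kind of energy and the medium stay the same throughout: electronic energy, in the gas phase.

For the isopropoxy member the barrier at B3LYP/def2-SVP is 15.3 kcal/mol, for the isopropyl member it is 13.3 kcal/mol; the gap is 2.0 kcal/mol, and the lower barrier is the isopropyl member's.

At B3LYP-D3(BJ)/def2-SVP the calculation gives 14.8 kcal/mol for the isopropoxy member and 13.1 kcal/mol for the isopropyl member: the two lie 1.7 kcal/mol apart, and the isopropyl member has the lower barrier.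

The barriers move by -0.5 kcal/mol for the isopropoxy member and by -0.2 kcal/mol for the isopropyl member between B3LYP/def2-SVP and B3LYP-D3(BJ)/def2-SVP; taken as the isopropyl member's barrier less the isopropoxy member's, the gap is -2.0 kcal/mol at B3LYP/def2-SVP and -1.7 kcal/mol at B3LYP-D3(BJ)/def2-SVP, a move of 0.3 kcal/mol.

Among 315 counted pairs that 253 reactions of the class form, by size, the median move is 0.4 kcal/mol for a barrier and 0.3 kcal/mol for a gap, and eight gaps of ten move by 0.8 kcal/mol or less; counted over the 159 pairs whose gap is called at B3LYP/def2-SVP: the same order at B3LYP-D3(BJ)/def2-SVP in 128, the other order in 1, too close to call in 30; this pair is among those counted.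

Turning to a further pair of the class, the gap at B3LYP/def2-SVP stands for the gap at B3LYP-D3(BJ)/def2-SVP, give or take 0.8 kcal/mol in eight cases of ten; against a gap's 0.3 kcal/mol, a barrier's own median move is 0.4 kcal/mol: more, but not twice as much; how true either level is lies outside these numbers.

This pair's gap moves by 0.3 kcal/mol, within the 0.8 kcal/mol that eight of ten keep; and the order stands: the lower barrier is the isopropyl member's at B3LYP/def2-SVP and at B3LYP-D3(BJ)/def2-SVP.

How often such an estimate holds was counted on some computed cases of the class; for further cases it may hold less often.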